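Look at this step with me: `C/[CH:8]=[CH:3]\O.C[C:5](N)=[C:9](C)[CH3:7]>>C[C:5](N)([C:9](C)=[CH2:7])[CH:8](C)[CH2:3]O`. The forecaster thought of a thermal ene reaction the moment it saw these structures. Partner A is `C[C:9]([CH3:7])=[C:5](C)N`, which bears C5, H7, C7 and C9, and partner B is `C/[CH:8]=[CH:3]\O`, which bears C3 and C8. What can you read off the drawing? C5 carries the amino group and a methyl group, and its double bond goes to C9. C9 carries two methyl groups, and the carbon of one of them is C7, with H7 on it. In partner B, C8 carries a methyl group and is double-bonded to C3, which carries the hydroxyl group. Now compare the two sides. C5-C8 forms, C7-H7 breaks and H7-C3 forms, so two bonds form and one breaks. C5-C9 drops to a single bond, C7-C9 rises to a double bond and C3-C8 drops to a single bond. Walk round C5, C9, C7, H7, C3 and C8 and you have closed a ring of six atoms.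

How high should this climb be? The forecaster reasoned that the electronic pairing was poor. It expected an ene step to run fastest with an electron-poor partner taking the hydrogen. It expected the hydroxyl group to make partner B electron-rich. Partner A should be electron-rich as well, which would leave neither partner with a strongly polarizing group to help. Some relief might come from the new bond joining complementary positions: the forecaster judged C8 the nucleophilic end of its double bond and C5 the electrophilic end of its own. The forecaster thought C5 would end up as a fully substituted carbon, and that this should cost energy. It argued, mistakenly, that H7 would have to come from an unactivated methyl group, when that methyl group is in fact allylic. The forecaster concluded that the barrier should lie in the range of unactivated ene steps.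

And the transition state? It expected C5-C8 to be still long at the saddle point. It expected H7 to stand roughly midway between C7 and C3, with the bond to C3 a little the longer of the two. The forecaster reasoned that such a barrier, on a step releasing some energy, should put the transition state near the middle of the path.

Now the calculation. What follows is electronic energy at ωB97M-V/def2-TZVP on geometries from B3LYP-D3(BJ)/def2-SVP in the gas phase wherever nothing else is named, with each barrier counted from the complex of the two partners. What does it cost to deform the two partners into their shapes at the saddle point, and what comes back between them? The 42.9 kcal/mol of electronic energy to distort partner A, the 22.8 kcal/mol of electronic energy to distort partner B and the electronic interaction energy of -28.4 kcal/mol between them add up to the barrier of 37.3 kcal/mol in electronic energy above the separated molecules at B3LYP-D3(BJ)/def2-SVP in the gas phase. For the climb from the complex, the calculation arrives at a barrier in electronic energy above the complex of the two partners at ωB97M-V/def2-TZVP//B3LYP-D3(BJ)/def2-SVP in the gas phase that comes to 52.9 kcal/mol. The blind forecast of 34.0 kcal/mol for the barrier in electronic energy above the complex of the two partners at ωB97M-V/def2-TZVP//B3LYP-D3(BJ)/def2-SVP in the gas phase came out 18.9 kcal/mol too low. The step as a whole comes with a reaction energy of -3.4 kcal/mol in electronic energy between the minima at the two ends of the path at ωB97M-V/def2-TZVP//B3LYP-D3(BJ)/def2-SVP in the gas phase.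

What do you find at the saddle point itself? The optimised structure has a single imaginary frequency of 1008i cm-1. Which atoms move in that mode? C7-H7 makes up 52% of the stretching of the three forming and breaking bonds in the imaginary mode, and H7-C3 makes up 47% of the stretching of the three forming and breaking bonds in the imaginary mode. The carbon pair has its own share: C5-C8 makes up 2% of the stretching of the three forming and breaking bonds in the imaginary mode.

Turn to the hydrogen and its new partner. Here the computed geometry has H7-C3 measuring 1.29 Å at the transition state. The forecast of 1.38 Å for H7-C3 came out 0.09 Å too long, which counts as a hit. For the carbon pair, the saddle point has C5-C8 measuring 2.43 Å. The forecast of 2.15 Å for C5-C8 came out 0.28 Å too short. Hold beside that C5-C8 measuring 1.57 Å at the product end of the path. As for the bond that H7 is leaving, the path opens with C7-H7 measuring 1.10 Å at the reactant end of the path, and the saddle point has C7-H7 measuring 1.48 Å at the transition state. The guess that H7-C3 would be a little longer than C7-H7 does not hold: it is the shorter of the two.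

How far has each bond come? Charges are IAO charges and bond orders are Wiberg bond orders in the IAO basis, at B3LYP-D3(BJ)/def2-SVP. The bond order of C5-C8 at the transition state, 0.30, is smaller than that of H7-C3, 0.54. H7-C3 has made 58% of its change in bond order at the transition state, and C7-H7 has made 61% of its change in bond order. For the carbon pair, C5-C8 has made 32% of its change in bond order. And the charge between the partners? Partner A has given up 0.17 e of charge at the transition state, and partner B has taken up 0.17 e of charge at the transition state. Along the path the bonds change in one stage. On average the three forming and breaking bonds stand at 50% of their change in bond order at the transition state. The blind forecast that the transition state would be central holds: the saddle point is central.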